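How high is the barrier for `C1CC[S:3]C1.O=[N+]([O-])c1ccc([CH2:1][Cl:4])cc1>>O=[N+]([O-])c1ccc([CH2:1][S+:3]2CCCC2)cc1.[Cl-:4]`, and what does its transition state look like?

The forecaster reasoned at a glance that the sulfur would attack C1 from the side opposite the chlorine. Let us set the structures out before we follow that thought. As drawn, from left to right, this step is a bimolecular alkylation of a sulfide by an alkyl halide to a sulfonium salt. To name the players, partner A is `C1CC[S:3]C1`, which bears S3, and partner B is `O=[N+]([O-])c1ccc([CH2:1][Cl:4])cc1`, which bears C1 and Cl4. Partner A is a saturated ring of five atoms, four carbons and one sulfur. Partner B is a benzene ring with a nitro group on one carbon and a chloromethyl group on the carbon opposite. C1 is the methylene carbon of that group, joined to the ring and to Cl4. As drawn, S3-C1 forms and C1-Cl4 breaks, and two neutral molecules become a sulfonium cation and a chloride anion.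

Now back to the forecaster, who had only these drawings. The forecaster judged that the neutral sulfur would be well suited to attack a saturated carbon. It reasoned that chloride should be a good leaving group but that it should be no exceptional one. The forecaster expected the benzylic position to lower the barrier because positive character at C1 could spread into the ring. The forecaster thought the nitro group would oppose that help, since it should destabilise cationic character at C1. The forecaster argued that making ions from neutrals would carry a cost that the polar medium should only partly repay. The forecaster inferred a figure for the barrier from these effects.

The geometry came next in that reasoning. The forecaster reasoned from ordinary single-bond lengths that both partial bonds should be stretched in a roughly synchronous transition state. The forecaster expected the sulfur-carbon distance to come out slightly beyond the carbon-chlorine distance. The forecaster thought the neutral nucleophile and the anionic leaving group would be fairly balanced. It argued that the nitro group should discourage a loose, cation-like arrangement. It concluded that the transition state should be central.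

Now we can open the calculation. The level is ωB97M-V/def2-TZVP//B3LYP-D3(BJ)/ma-def2-SVP (with p functions on hydrogen) in a conductor-like polarizable continuum model of acetonitrile and the energies are given in electronic energy, unless something else is named; a barrier is counted from the separated molecules; the geometries were optimised in that medium too. The climb from the two partners comes out as a 16.3 kcal/mol barrier in electronic energy above the separated molecules at ωB97M-V/def2-TZVP//B3LYP-D3(BJ)/ma-def2-SVP (with p functions on hydrogen) in a conductor-like polarizable continuum model of acetonitrile. The blind forecast of 20.0 kcal/mol for the barrier in electronic energy above the separated molecules at ωB97M-V/def2-TZVP//B3LYP-D3(BJ)/ma-def2-SVP (with p functions on hydrogen) in a conductor-like polarizable continuum model of acetonitrile came out 3.7 kcal/mol too high. For the step as a whole, the calculation gives a -0.9 kcal/mol reaction energy in electronic energy between the separate, relaxed molecules of the two sides at ωB97M-V/def2-TZVP//B3LYP-D3(BJ)/ma-def2-SVP (with p functions on hydrogen) in a conductor-like polarizable continuum model of acetonitrile.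

What about the orbitals of the two partners? Partner A has the HOMO of partner A at -6.2 eV at B3LYP-D3(BJ)/ma-def2-SVP (with p functions on hydrogen). Partner B has the LUMO of partner B at -3.2 eV at B3LYP-D3(BJ)/ma-def2-SVP (with p functions on hydrogen). The gap from the HOMO of partner A to the LUMO of partner B at B3LYP-D3(BJ)/ma-def2-SVP (with p functions on hydrogen), 2.9 eV, is smaller than the gap from the HOMO of partner B to the LUMO of partner A at B3LYP-D3(BJ)/ma-def2-SVP (with p functions on hydrogen), 8.1 eV.

Let us turn to the geometry, taking the new bond to sulfur to begin with. The path closes on an S3-C1 distance of 1.85 Å at the product end of the path, and the saddle point shows an S3-C1 distance of 2.57 Å at the transition state. The forecast of 2.40 Å for S3-C1 came out 0.17 Å too short. On the chlorine side, the path opens with a C1-Cl4 distance of 1.85 Å at the reactant end of the path, and the saddle point shows a C1-Cl4 distance of 2.44 Å at the transition state. The forecast of 2.30 Å for C1-Cl4 came out 0.14 Å too short, which counts as a hit.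

Distances are one measure, and electrons give us another. By bond order is meant the Wiberg bond order in the IAO basis, by charge the IAO charge, at B3LYP-D3(BJ)/ma-def2-SVP (with p functions on hydrogen). The saddle point carries an S3-C1 bond order of 0.34 at the transition state and a C1-Cl4 bond order of 0.38. On sulfur, the calculation sets S3 with a charge of -0.02 e at the reactant end of the path beside S3 with a charge of 0.22 e at the transition state. On chlorine, it sets Cl4 with a charge of -0.18 e at the reactant end of the path beside Cl4 with a charge of -0.66 e at the transition state. Between the two molecules, partner A has given up 0.34 e of charge at the transition state, and partner B has taken up 0.34 e of charge at the transition state.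

How far have the two bonds come? S3-C1 has made 35% of its change in bond order at the transition state, and C1-Cl4 has made 60% of its change in bond order. By this measure the transition state is less synchronous than the forecaster expected, with bond breaking ahead of bond forming. On average the two forming and breaking bonds stand at 48% of their change in bond order. The blind forecast that the transition state would be central holds: the saddle point is central.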